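`FC(F)(F)/[CH:1]=[CH:7]/[CH:2]=[CH2:3].COC(=O)[CH:9]=[CH2:8]`

Two carbon-carbon bonds have to be made in this step: C3-C8 forms and C1-C9 forms, and between them they join the diene `[CH2:3]=[CH:2]/[CH:7]=[CH:1]/C(F)(F)F` to the alkene `[CH2:8]=[CH:9]C(=O)OC`. No bond is broken outright. Within the diene, C3-C2 drops to a single bond and C7-C1 drops to a single bond, while C2-C7 rises to a double bond; in the acrylate, C8-C9 drops to a single bond. The whole change, with labels, is `FC(F)(F)/[CH:1]=[CH:7]/[CH:2]=[CH2:3].COC(=O)[CH:9]=[CH2:8]>>COC(=O)[C@H:9]1[C@H:1](C(F)(F)F)[CH:7]=[CH:2][CH2:3][CH2:8]1`. C1 carries the trifluoromethyl group and C9 the ester group, so the product `COC(=O)[C@@H]1CCC=C[C@H]1C(F)(F)F` holds these two groups on neighbouring ring carbons.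

At the saddle point the reacting atoms form a ring of six atoms, with the diene s-cis and the approach exo. This saddle point and the minima on both sides of it were optimised at one level only; every other level discussed below is a single point on those structures.

What remains open is a matter of numbers. How high is the barrier at the level of the geometries? What does each of the other levels give for the same step? How large is the part of the dispersion term? Before any energy is quoted, the convention needs stating: the level is B3LYP-D3(BJ)/def2-SVP in the gas phase and the energies are given in electronic energy, unless something else is named; a barrier is counted from the separated molecules.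

For the barrier itself, the barrier in electronic energy above the separated molecules in the gas phase, always with the saddle point and the minima on both sides as optimised at B3LYP-D3(BJ)/def2-SVP, comes to 9.7 kcal/mol at B3LYP-D3(BJ)/def2-SVP, 20.2 kcal/mol at B3LYP/def2-SVP, 15.2 kcal/mol at B3LYP-D3(BJ)/def2-TZVP, 12.1 kcal/mol at M06-2X/6-31G(d) and 16.6 kcal/mol at M06-2X/def2-TZVP.

The reaction energy at the level of the geometries is a reaction energy in electronic energy between the separate, relaxed molecules of the two sides at B3LYP-D3(BJ)/def2-SVP in the gas phase that comes to -48.1 kcal/mol. The single point with the triple-zeta basis yields a reaction energy in electronic energy between the separate, relaxed molecules of the two sides at B3LYP-D3(BJ)/def2-TZVP//B3LYP-D3(BJ)/def2-SVP in the gas phase that comes to -38.0 kcal/mol.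

As for the dispersion term, at B3LYP-D3(BJ)/def2-SVP, in electronic energy, the D3(BJ) dispersion term lowers the barrier, counted from the separated molecules, by 10.5 kcal/mol. Next come the shifts against the level of the geometries, in the same order of levels. In electronic energy in the gas phase, the change from B3LYP-D3(BJ)/def2-SVP to B3LYP-D3(BJ)/def2-TZVP//B3LYP-D3(BJ)/def2-SVP raises the barrier, counted from the separated molecules, by 5.5 kcal/mol. In electronic energy in the gas phase, the change from B3LYP-D3(BJ)/def2-SVP to M06-2X/6-31G(d)//B3LYP-D3(BJ)/def2-SVP raises the barrier, counted from the separated molecules, by 2.3 kcal/mol. In electronic energy in the gas phase, the change from B3LYP-D3(BJ)/def2-SVP to M06-2X/def2-TZVP//B3LYP-D3(BJ)/def2-SVP raises the barrier, counted from the separated molecules, by 6.9 kcal/mol. Outside that comparison, ωB97M-V/def2-TZVP, which benchmarks usually find more accurate, gives this step a barrier of 17.6 kcal/mol and a reaction energy of -47.8 kcal/mol on the same geometries.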